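At the reactant end of the path, every bond still stands as drawn on the left of this reaction: `CC[C+]([CH:9]=[CH2:6])[C:1](C(C)(C)C)=[CH2:8]>>CCC1=[C:1](C(C)(C)C)[CH2:8][CH2:6][CH+:9]1`. As drawn, from left to right, this step is a 4 pi electrocyclic ring closure of a pentadienyl cation.

The reactant, `CC[C+]([CH:9]=[CH2:6])[C:1](C(C)(C)C)=[CH2:8]`, is an open chain of five carbons that bears a single positive charge, drawn on the middle carbon of the chain. That middle carbon carries no label of its own, and it holds an ethyl group as its third substituent. On one side of it stands C9, which bears one hydrogen and is joined by a double bond to C6, a terminal methylene carbon. On the other side stands C1, which bears a tert-butyl group and no hydrogen, and which is joined by a double bond to C8, the second terminal methylene carbon. The two chain ends, C6 and C8, each carry two hydrogens and no other substituent. Their neighbours differ as drawn: C8 is attached to C1 with its tert-butyl group, and C6 is attached to C9 with its hydrogen. The ethyl group stands on the carbon between C1 and C9.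

The product, `CCC1=[C:1](C(C)(C)C)[CH2:8][CH2:6][CH+:9]1`, is a five-membered carbocycle with the same atoms as the reactant. Its ring is made of C1, C8, C6, C9 and the carbon that bears the ethyl group. Between the two structures, one new bond appears: C6-C8 forms, and this bond joins the two chain ends and closes the ring. C6-C9 drops to a single bond. C1-C8 drops to a single bond as well. The product has its one remaining double bond between C1 and the ethyl-bearing carbon, a position that the reactant drew as the cationic centre. The formal positive charge now stands on C9, which keeps its one hydrogen and is bonded to C6 and to the ethyl-bearing carbon. C6 and C8 are now adjacent methylene groups of the ring. The tert-butyl group stays on C1, and the ethyl group stays on the neighbouring ring carbon.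

At B3LYP-D3(BJ)/def2-SVP in the gas phase: electronic energies, counted from the minimum at the reactant end of the path; a bond's progress is the share made of its change in Wiberg bond order between the path's two ends. The barrier comes to 5.3 kcal/mol, the reaction energy to -29.3 kcal/mol. At the saddle point C6-C8 measures 2.32 Å (bond order 0.32). The 55 steps of its class, computed alike, have a median of 29% for how far the forming bond has come at the saddle point, and eight of ten lie between 20% and 44%; here it is 27%: this step lies inside that span. Up to a reaction energy of -19.9 kcal/mol, their median, these steps make up the more downhill half, with saddle points at a median of 26%; the other half at 40%: in this class the bonds have come less far at the saddle points of the more downhill steps; this step is of the more downhill half. Three classes, computed alike and ordered by their median reaction energies, each with that median and, behind it, the median of how far the bonds have come at its saddle points: 298 steps of the kind a 1,3-dipolar cycloaddition of an azimine to an alkyne: -50.3 kcal/mol, 30%; this step's own class, 55 steps: -19.9 kcal/mol, 29%; 294 steps of the kind a loss of carbon monoxide from a furan-2,3-dione to an alpha-oxoketene: +19.0 kcal/mol, 68%. Eight of ten or more of the steps of this step's class keep within 15 points of its median; allow for as much on a next step of the class; less far the more downhill that next step is.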